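The bonds to be made and broken are read off the reaction as drawn, `C/[C:9]([N:1]=[N+:6]=[N-:8])=[N:3]\c1ccc(C=O)cc1>>C[c:9]1[n:1][n:6][n:8][n:3]1-c1ccc(C=O)cc1`: N3-N8 is the one bond made, none is broken outright, and C9-N1, N3-C9, N1-N6 and N6-N8 keep their atoms and change in order. The reactant is a single molecule, so no partner enters the step. C9 carries three groups: a methyl group, the azide group through N1, and N3 through a double bond. N3 in turn bears an aryl group, a benzene ring with an aldehyde group para to N3. The azide group is a chain of three nitrogen atoms, N1, N6 and N8, drawn with double links throughout, a formal positive charge on N6 and a formal negative charge on N8. N8 is the free end of that chain. From N8 the atoms run through N6, N1 and C9 to N3, so N8 and N3 stand four bonds apart, and a link between them closes a ring. The product as drawn is a tetrazole, a five-membered ring of one carbon and four nitrogen atoms. In the Kekulé form of that ring, N3-C9 and N1-N6 drop to single bonds and C9-N1 rises to a double bond. N1 and N6 keep their neighbours on both sides of the arrow: N1 stands between C9 and N6, and N6 between N1 and N8. N3 ends up bonded to C9, N8 and the aryl group. The formal charges on N6 and N8 are absent from the product as drawn. The methyl group and the aldehyde group bear no labels, and no bond of theirs changes. How high is the barrier to this closure?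

Each number in a solvent rests on single points at the gas-phase geometries, in electronic energy at B3LYP-D3(BJ)/def2-SVP, and is set against the gas phase; the barrier is counted from the minimum at the reactant end of the path; up to 0.5 kcal/mol counts as about the same. The calculation assigns the closure a barrier of 14.8 kcal/mol in the gas phase. With the conductor-like model, acetonitrile lowers the barrier by 0.5 kcal/mol; toluene lowers it by 0.2 kcal/mol: both count as about the same as in the gas phase. With SMD, acetonitrile lowers the barrier by 1.3 kcal/mol; toluene lowers it by 0.9 kcal/mol. For acetonitrile SMD leaves the barrier 0.8 kcal/mol below the conductor-like model's, the larger of the two gaps between the models. By charge is meant the IAO charge. The labelled atoms are C9, the carbon bearing the methyl group, N3, the nitrogen bearing the aryl group, and N1, N6 and N8, the three nitrogen atoms of the azide group; the bonds that change at them are N3-N8, which forms, and C9-N1, N3-C9, N1-N6 and N6-N8, which change in order. Signs aside, the labelled atoms bear 0.25 e less charge at the transition state than at the reactant end of the path. In every 100 steps computed alike whose labelled atoms bear over 0.10 e less charge, signs aside, at the transition state, acetonitrile in the conductor-like model lowers the barrier in 31, raises it in 34 and leaves it about the same in 35: this step belongs to the 35 with about the same barrier; in SMD acetonitrile lowers this step's barrier.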